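What happens, bond by bond, in the step `[CH:8]#[N+:6][S-:9].CCS(=O)(=O)[C:1]#[N:5]>>CCS(=O)(=O)[c:1]1[s:9][n:6][cH:8][n:5]1`, and how high is its barrier?

C1 carries the ethylsulfonyl group and is joined to N5 by a triple bond. In the other molecule, C8 carries one hydrogen and is joined to N6 by a triple bond. N6 has a formal positive charge and bears S9, which has a formal negative charge. Partner A is `[CH:8]#[N+:6][S-:9]`, which bears N6, C8 and S9, and partner B is `CCS(=O)(=O)[C:1]#[N:5]`, which bears C1 and N5. The step drawn here, read from left to right, is a 1,3-dipolar cycloaddition of a nitrile sulfide to a nitrile.

Two bonds form, C8-N5 and S9-C1. The sulfonyl group therefore stands directly on one of the four atoms that take a new neighbour, and C8 has only its hydrogen as a substituent. The product holds a ring of five atoms, and the ethylsulfonyl group stays attached to it. The bonds C8-N6 and N5-C1 are drawn triple on the left and stand in that ring on the right.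

This leaves several questions. How far have the new bonds come at the transition state, and what has become of the two triple bonds? Does charge pass from one partner to the other? How high is the climb, and where does the step end?

The optimised saddle point has lengths of 2.32 Å for C8-N5 and 2.48 Å for S9-C1 at the transition state. The path ends with C8-N5 measuring 1.37 Å at the product end of the path and S9-C1 measuring 1.73 Å.

For the progress of each bond, charges are IAO charges and bond orders are Wiberg bond orders in the IAO basis, at B3LYP-D3(BJ)/def2-SVP. The saddle point shows C8-N5 with a bond order of 0.19 at the transition state and S9-C1 with a bond order of 0.29. C8-N5 stands at 14% of its change in bond order, and S9-C1 stands at 21% of its change in bond order. Across the pair, the two forming bonds have made 17% of their change in bond order on average. The calculation assigns the step a synchronicity of 0.80 at the transition state. The bonds drawn triple on the left stand at this point with C8-N6 with a bond order of 2.36 at the transition state and N5-C1 with a bond order of 2.62.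

Where does this point lie between the two ends, and how many stages does the path have? The transition state is early. Along the path the bonds change in one stage.

Now the charge. Partner A has given up 0.20 e of charge at the transition state, and partner B has taken up 0.20 e of charge at the transition state. On partner A, the terminal sulfur shows S9 with a charge of -0.05 e at the reactant end of the path and S9 with a charge of 0.09 e at the transition state. On partner B, the nitrogen shows N5 with a charge of -0.21 e at the reactant end of the path and N5 with a charge of -0.27 e at the transition state.

That leaves the energy. Barriers are counted from the separated molecules; unless something else is named they are given in electronic energy, in the gas phase, at ωB97M-V/def2-TZVP//B3LYP-D3(BJ)/def2-SVP. The calculation gives the step a barrier in electronic energy above the separated molecules at ωB97M-V/def2-TZVP//B3LYP-D3(BJ)/def2-SVP in the gas phase that comes to 1.3 kcal/mol. The same saddle point also carries a barrier in electronic energy above the complex of the two partners at ωB97M-V/def2-TZVP//B3LYP-D3(BJ)/def2-SVP in the gas phase that comes to 5.8 kcal/mol. The step closes with a reaction energy of -67.9 kcal/mol in electronic energy between the separate, relaxed molecules of the two sides at ωB97M-V/def2-TZVP//B3LYP-D3(BJ)/def2-SVP in the gas phase.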